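Which end of the nitrile ylide bonds to which alkyne carbon, and how high is the barrier each way?

Good question, and it helps to look at the two molecules as drawn before anything else. The ylide is `[CH:3]#[N+:4][CH2-:1]`. C1 is a methylene end with the formal negative charge, N4 in the middle has the formal positive charge, and C3 is a carbon with one hydrogen, drawn triple-bonded to N4. The alkyne is `C[C:9]#[C:2]c1ccoc1`. C9 has a methyl group on it, C2 has the furan ring on it, and the triple bond joins C9 and C2. The two ends of the alkyne carry different groups, so the ylide can meet it in two orientations.

Each orientation is one path, and each makes two new bonds and closes a new five-membered ring. Path 1 is drawn as `[CH:3]#[N+:4][CH2-:1].C[C:9]#[C:2]c1ccoc1>>C[C:9]1=[C:2](c2ccoc2)[CH2:1][N:4]=[CH:3]1`. Here C3-C9 and C1-C2 form, and the methylene end lands on the carbon with the furan ring. Path 2 is drawn as `[CH:3]#[N+:4][CH2-:1].C[C:9]#[C:2]c1ccoc1>>C[C:9]1=[C:2](c2ccoc2)[CH:3]=[N:4][CH2:1]1`. Here C3-C2 and C1-C9 form, and the methylene end lands on the carbon with the methyl group. In both products the triple bond of the alkyne is drawn as a double bond inside the ring, and so is the C3-N4 triple bond of the ylide.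

What might one predict from the drawings? The forecaster reasoned that C1 would be the nucleophilic end of the ylide and C3 its electrophilic end, which is probably mistaken, as the nucleophilic end of a simple nitrile ylide is usually the nitrile carbon, here C3. From its premise, it reasoned that the choice would be decided by where the alkyne most readily takes up electron density from C1. The forecaster argued that conjugation with the furan ring should put the larger lobe of the lowest unoccupied orbital on C9. It reasoned that negative charge developing on attack at C9 would spread onto C2 and the furan ring. Still taking C1 for the nucleophilic end, the forecaster thought that large lobe should meet large lobe by pairing C1 with C9 and C3 with C2. The forecaster thought that path 1 would be a mismatch of these ends. The forecaster expected that path 2 would have the lower barrier of the two.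

The level is ωB97M-V/def2-TZVP//B3LYP-D3(BJ)/def2-SVP in the gas phase and the energies are given in electronic energy, unless something else is named; a barrier is counted from the separated molecules. As for the two barriers, the blind forecast that path 2 would have the lower barrier does not hold: the barrier in electronic energy above the separated molecules at ωB97M-V/def2-TZVP//B3LYP-D3(BJ)/def2-SVP in the gas phase on path 2, 12.3 kcal/mol, and that on path 1, 11.5 kcal/mol, are about the same.

Now let us go to the two saddle points, one path at a time. By bond order is meant the Wiberg bond order in the IAO basis, by charge the IAO charge, at B3LYP-D3(BJ)/def2-SVP. The optimised structure on path 1 has lengths of 2.37 Å for C3-C9 and 2.49 Å for C1-C2 at the transition state of path 1. At the transition state of path 1, C3-C9 and C1-C2 are about equally far along. Path 2 shows lengths of 2.48 Å for C3-C2 and 2.43 Å for C1-C9 at the transition state of path 2. Here too, C1-C9 and C3-C2 are about equally far along at the transition state of path 2. The transition state is early in both paths.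

Set the two paths side by side, and the barrier in electronic energy above the separated molecules at ωB97M-V/def2-TZVP//B3LYP-D3(BJ)/def2-SVP in the gas phase of path 1 and that of path 2 lie 0.8 kcal/mol apart, which counts as about the same. Path 1 and path 2 lie too close to name a winner.

What differs at the saddle points? Start with the ends of the ylide: the two paths are about the same in the charge on C3 and the charge on C1, all at the transition state. On the alkyne carbons, path 1 has a charge of -0.11 e on C2 at the transition state of path 1 and a charge of -0.03 e on C9. Path 2 has a charge of -0.07 e on C2 at the transition state of path 2 and a charge of -0.07 e on C9.

Past the saddle points lie the two products, and the reaction energy in electronic energy between the separate, relaxed molecules of the two sides at ωB97M-V/def2-TZVP//B3LYP-D3(BJ)/def2-SVP in the gas phase on path 2, -93.5 kcal/mol, and that on path 1, -94.0 kcal/mol, are about the same. Last, the barriers once more: the barrier in electronic energy above the separated molecules at B3LYP-D3(BJ)/def2-SVP in the gas phase on path 2, 10.2 kcal/mol, and that on path 1, 9.4 kcal/mol, are about the same.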